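The bonds that have to be made and broken are read from `C[C@:8]1(C2CCC2)[CH2:2][C:7](=O)[O:1]1>>C[C:8](C1CCC1)=[O:1].O=[C:7]=[CH2:2]`: C2-C8 and O1-C7 break, while C2-C7 and C8-O1 each rise to a double bond. The step drawn here, read from left to right, is a [2+2] cycloreversion of a beta-lactone to a ketene and a carbonyl compound. The reactant `C[C@:8]1(C2CCC2)[CH2:2][C:7](=O)[O:1]1` holds a four-membered ring that runs C8, C2, C7, O1 and closes through the bond from O1 to C8. Every bond of this ring changes, and no bond forms between atoms that were apart. The two bonds that break share no atom, and neither do the two that rise to a double bond. C8 is a quaternary carbon and a stereocentre as drawn: it bears a methyl group, a cyclobutyl group, O1 and C2. C2 is a methylene carbon with two hydrogens, set between C8 and C7. C7 is the carbonyl carbon of the lactone, with an unlabelled oxygen outside the ring that stays doubly bonded to it. O1 is the ring oxygen, singly bonded to C7 and to C8. The cyclobutyl group is a second four-membered ring, attached to C8 by a single bond, and none of its bonds stands among those that change. No atom in the three structures carries a formal charge. The products are two molecules. In `C[C:8](C1CCC1)=[O:1]`, C8 bears the methyl group, the cyclobutyl group and a double bond to O1, and it is no longer a stereocentre. In `O=[C:7]=[CH2:2]`, C7 carries double bonds to C2 and to its own oxygen, and C2 is a terminal methylene.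

In this class one molecule passes through the saddle point; level, geometries and harmonic frequencies: B3LYP-D3(BJ)/def2-SVP, gas phase; both barriers count from the reactant at its lowest located minimum. The energy that vibrations keep at absolute zero, the zero-point energy, differs between starting point and saddle point: that difference is added. A correction of -2.9 kcal/mol leads from 52.3 kcal/mol in electronic energy to 49.4 kcal/mol with zero-point energy. In the 166 reactions counted for this class the median correction is -3.0 kcal/mol, four in five from -3.5 kcal/mol to -2.6 kcal/mol. Taking 3.0 kcal/mol off the electronic barrier of each of these reactions gave the one with zero-point energy to within 0.5 kcal/mol in at least four cases in five: the margin to keep. For this reaction the median correction gives 49.3 kcal/mol, the computed barrier 49.4 kcal/mol: a gap of 0.1 kcal/mol, inside the margin.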